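Which bonds are made and broken in `CC(=O)[C:6]#[N+:3][N-:1]C.CC(C)[C:5]#[CH:9]>>CC(=O)[c:6]1[n:3][n:1](C)[cH:9][c:5]1C(C)C`, and what barrier belongs to this step? The bonds to be made are C6-C5 and N1-C9; none has to be broken outright, while C6-N3 and C5-C9, each drawn triple on the left, give up their triple bonds. As drawn, from left to right, this step is a 1,3-dipolar cycloaddition of a nitrile imine to an alkyne. The nitrile imine `C[N-:1][N+:3]#[C:6]C(C)=O` is a chain running from C6 through N3 to N1. N3 carries the formal positive charge and N1 the formal negative charge; C6 bears an acetyl group and N1 a methyl group. The alkyne `[CH:9]#[C:5]C(C)C` is terminal: C5 bears an isopropyl group and C9 a hydrogen. The pairing as drawn joins the acetyl-bearing end of the nitrile imine to the isopropyl-bearing alkyne carbon, and its methyl-bearing end to the alkyne carbon with the hydrogen. The product `CC(=O)[c:6]1[n:3][n:1](C)[cH:9][c:5]1C(C)C` is a neutral pyrazole, with a new five-membered ring of C6, N3, N1, C9 and C5 in which each of these carbons and N1 still carries its group or hydrogen and the formal charges are gone. Gas phase, electronic energies, barriers from the complex of the two partners; the geometries come from B3LYP-D3(BJ)/def2-SVP. This step's barrier is 11.1 kcal/mol at B3LYP-D3(BJ)/def2-SVP and 12.3 kcal/mol at B3LYP-D3(BJ)/def2-TZVP: it moves by +1.2 kcal/mol. For that change the class's median is +0.8 kcal/mol over 121 steps computed alike; eight of ten lie between 0.0 kcal/mol and +1.2 kcal/mol; this step lies at the upper edge of that span. What carries over to a next step computed alike is the barrier at B3LYP-D3(BJ)/def2-SVP plus the class's median, with an allowance of 0.8 kcal/mol, as an estimate of the barrier at B3LYP-D3(BJ)/def2-TZVP: for eight of ten or more of the counted steps the allowance was enough. Taken as it is, this step's barrier at B3LYP-D3(BJ)/def2-SVP misses the one at B3LYP-D3(BJ)/def2-TZVP by 1.2 kcal/mol; once the median is added the distance is 0.4 kcal/mol (the sum: 11.9 kcal/mol): within the allowance. This step is one of the 121 steps counted.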